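How far along its path does the saddle point of this step lie, and where does that place the step among the steps of its class?

As drawn in `[CH2:9]=[O+:4][O-:2].COC(=O)[C:8](OC(C)=O)=[CH2:3]>>COC(=O)[C@@:8]1(OC(C)=O)[CH2:9][O:4][O:2][CH2:3]1`, C8 of the alkene bears two groups, an acetoxy group joined through its single-bonded oxygen and a methyl ester group joined through its carbonyl carbon, while C3, its neighbour across the double bond, is an unsubstituted methylene end. As drawn, from left to right, this step is a 1,3-dipolar cycloaddition of a carbonyl oxide to an alkene. The carbonyl oxide `[CH2:9]=[O+:4][O-:2]` carries no substituent at all: C9 is a methylene end with two hydrogens, O4 is the central oxygen with the formal positive charge, and O2 is the terminal oxygen with the formal negative charge. The alkene `[CH2:3]=[C:8](OC(C)=O)C(=O)OC` therefore has one carbon with no hydrogen, C8, and one carbon with two hydrogens, C3.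

Now the bonds. Two bonds form, and each joins one end of the carbonyl oxide to one alkene carbon. C9-C8 forms between the methylene end of the carbonyl oxide and the alkene carbon that bears the acetoxy and methyl ester groups. O2-C3 forms between the terminal oxygen and the methylene end of the alkene. No bond breaks in this step, as drawn. C9-O4 drops to a single bond, and C8-C3 drops to a single bond.

The product `COC(=O)[C:8]1(OC(C)=O)[CH2:9][O:4][O:2][CH2:3]1` is a single molecule with no formal charges. It contains a ring of five atoms, and an oxygen-oxygen bond is part of that ring. Going round the ring from C8, the atoms are C9, O4, O2 and C3. C8 keeps both of its groups and is now a ring carbon with four single bonds, two of them within the ring and two to the acetoxy and methyl ester groups. C9 and C3 are now both ring methylene carbons, each bonded to C8 and to one oxygen. The bonds within the acetoxy and methyl ester groups stay as drawn. The transition state of this step has the shape exo, with the carbonyl group of the methyl ester s-cis to the reacting C8-C3 double bond.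

Energies are electronic, at B3LYP-D3(BJ)/def2-SVP in the gas phase, counted from the complex of the two partners; how far a bond has come means the share made of its change in Wiberg bond order between the path's two ends. 2.1 kcal/mol is the barrier, -53.6 kcal/mol the reaction energy. At the saddle point C9-C8 measures 2.56 Å (bond order 0.17) and O2-C3 measures 2.14 Å (bond order 0.29). The 97 steps of its class, computed alike, have a median of 21% for how far the two forming bonds have come at the saddle point, and eight of ten lie between 17% and 27%; here it is 20% on the mean: this step lies inside that span. Halved at the median of their reaction energies, -52.6 kcal/mol, these steps show a median of 20% at the saddle points of the more downhill half and of 25% in the other half: in this class the bonds have come less far at the saddle points of the more downhill steps; this step is of the more downhill half. Three classes computed alike, in the order of their median reaction energies, each with that median and with the median of how far the bonds have come at its saddle points: this step's class, 97 steps: -52.6 kcal/mol, 21%; a 1,3-dipolar cycloaddition of a diazo compound to an alkene, 675 steps: -23.3 kcal/mol, 34%; a 1,5-electrocyclisation of a vinyldiazo compound to a 3H-pyrazole, 77 steps: -3.9 kcal/mol, 41%. In this step's class the bonds have come within 6 points of the class's median in eight of ten or more of the steps: so much to allow for on a next step of the class; less far the more downhill that next step is. At the more reliable ωB97M-V/def2-TZVP the median reaction energy for the 1,3-dipolar cycloaddition of a diazo compound to an alkene would be about -31 kcal/mol in place of -23.3 kcal/mol. At ωB97M-V/def2-TZVP the median reaction energy for the 1,5-electrocyclisation of a vinyldiazo compound to a 3H-pyrazole would be about -11 kcal/mol in place of -3.9 kcal/mol.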